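The forecaster in this case could see the structures, the bonds that change, the level and the medium, and it could see no number of the calculation. What it had before it was this reaction: `C[C:3](C)([S@@+:5](c1cccc([N+](=O)[O-])c1)[CH2-:1])[CH3:9]>>O=[N+]([O-])c1cccc([S:5][CH3:1])c1.C[C:3](C)=[CH2:9]`. The step drawn here, read from left to right, is an alpha',beta elimination of a free sulfonium ylide over five centres, the ylide carbon taking the beta hydrogen, giving an alkene and a sulfide.

The drawing alone settles a good deal. C1 is a carbon with a formal negative charge, bonded to S5, which bears a formal positive charge. S5 also carries a nitrophenyl ring, with the nitro group meta to sulfur, and the tertiary carbon C3. C3 bears three methyl groups, and one of these is C9, the carbon that holds H9. In the products the former H9 is bonded to C1, which has become the methyl group of the sulfide, and C9-C3 rises to a double bond. The alkene that leaves holds C3 and C9 at that double bond, and the sulfide keeps S5 between C1 and the ring. Three drawn bonds change: H9-C1 forms, H9-C9 breaks and C3-S5 breaks. The drawing does not tell how high the barrier stands, how long these bonds are at the transition state, or how far each has come there.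

The forecaster pictured C1 reaching across to H9 as C3-S5 broke, in one concerted motion. It reasoned that the tertiary carbon C3 would make C3-S5 a weak bond. It expected the two remaining methyl groups to stabilize the developing double bond. It thought that the ylide carbon should be a strong internal base. It thought that the nitrophenyl ring on sulfur would temper that basicity somewhat. It judged the cyclic arrangement to be the cost, since a nearly linear transfer of H9 would be hard to reach in a small ring. From this balance the forecaster inferred a figure for the barrier. It argued that a strongly downhill step should keep the transition state from being late. It reasoned that the cyclic motion would still engage both bonds at once. The forecaster concluded that the transition state should be central. It expected a stretched C3-S5 and a stretched H9-C9, with a length guessed for each.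

Now the energies. Energies are given in electronic energy at ωB97M-V/def2-TZVP//B3LYP-D3(BJ)/def2-SVP in the gas phase and a barrier is counted from the minimum at the reactant end of the path, unless something else is named. The whole step comes out at a reaction energy that comes to -37.1 kcal/mol between the minima at the two ends of the path, in electronic energy at ωB97M-V/def2-TZVP//B3LYP-D3(BJ)/def2-SVP in the gas phase. How high is the pass between these two ends? A surrounding continuum is one part of that question. Going from the gas phase to a conductor-like polarizable continuum model of acetonitrile at B3LYP-D3(BJ)/def2-SVP, in electronic energy, raises the barrier, counted from the reactant at its lowest located minimum, by 1.2 kcal/mol. Going from the gas phase to a conductor-like polarizable continuum model of toluene at B3LYP-D3(BJ)/def2-SVP, in electronic energy, moves the barrier, counted from the reactant at its lowest located minimum, by 0.6 kcal/mol: the two values count as about the same. The functionals then stand side by side. With the saddle point and the minima on both sides kept as optimised at B3LYP-D3(BJ)/def2-SVP, the barrier in electronic energy above the minimum at the reactant end of the path in the gas phase comes to 9.4 kcal/mol at B3LYP-D3(BJ)/def2-SVP, 16.8 kcal/mol at M06-2X/6-31G(d), 16.6 kcal/mol at ωB97X-D/6-311+G(d,p), 15.0 kcal/mol at ωB97X-D/def2-SVP and 20.3 kcal/mol at ωB97M-V/def2-TZVP. The blind forecast of 22.0 kcal/mol for the barrier in electronic energy above the minimum at the reactant end of the path at ωB97M-V/def2-TZVP//B3LYP-D3(BJ)/def2-SVP in the gas phase turned out 1.7 kcal/mol too high, which counts as a hit.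

How long are the changing bonds? For the bond to sulfur, the optimised structures have C3-S5 at 1.93 Å at the reactant end of the path and C3-S5 at 2.46 Å at the transition state. The forecast of 2.32 Å for C3-S5 turned out 0.14 Å too short, which counts as a hit. The bond that H9 gives up comes next, with H9-C9 at 1.10 Å at the reactant end of the path and H9-C9 at 1.19 Å at the transition state. On that bond, the forecast of 1.38 Å for H9-C9 turned out 0.19 Å too long. The carbon that receives the hydrogen shows H9-C1 at 1.78 Å and H9-C1 at 1.10 Å at the product end of the path. H9-C1 at the transition state, 1.78 Å, is longer than H9-C9, 1.19 Å.

Distances are one measure of the saddle point, and electron counts are another. By bond order is meant the Wiberg bond order in the IAO basis, by charge the IAO charge, at B3LYP-D3(BJ)/def2-SVP. The two bonds to hydrogen carry a bond order of 0.22 for H9-C1 at the transition state and a bond order of 0.72 for H9-C9. The two bonds among the heavy atoms carry a bond order of 0.34 for C3-S5 and a bond order of 1.20 for C9-C3. What do the charges on the reacting atoms do? On the sulfur the calculation puts 0.70 e on S5 at the reactant end of the path and 0.45 e on S5 at the transition state. The ylide carbon has -0.80 e on C1 at the reactant end of the path and -0.65 e on C1 at the transition state. The hydrogen in transit has 0.15 e on H9 at the reactant end of the path and 0.15 e on H9 at the transition state.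

How far has each bond come? H9-C1 stands at 22% of its change in bond order. H9-C9 stands at 24% of its change in bond order. C3-S5 stands at 56% of its change in bond order. At the transition state, C3-S5 is further along than H9-C9, and at the transition state, H9-C1 is less advanced than C3-S5. On average the three forming and breaking bonds stand at 34% of their change in bond order at the transition state. The blind forecast that the transition state would be central does not hold: the transition state is early.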